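What exactly do I quote as the barrier of this step, when one saddle point can carry several numbers?

Start with what changes in `C[S:9]C.C=CC[CH2:8][Cl:4]>>C=CC[CH2:8][S+:9](C)C.[Cl-:4]`: S9-C8 forms and C8-Cl4 breaks. As drawn, from left to right, this step is a bimolecular alkylation of a sulfide by an alkyl halide to a sulfonium salt. Let us read the drawing slowly. On the left, S9 is bonded to two methyl groups and carries no charge. C8 is a methylene carbon holding Cl4 at one end of a four-carbon chain, and the other end of that chain is a terminal alkene, whose double bond stays as drawn. On the right, S9 carries three carbon groups and a formal positive charge, and Cl4 stands alone as a chloride with a formal negative charge. So two neutral molecules go in and a pair of ions comes out.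

Your question now splits into three smaller ones. How high is the saddle point above the separated molecules? How far does that number move when the energy is taken at other levels on the same geometries? And what happens to it when the medium changes? Every answer needs a stated convention, so let us fix one before any number appears. The level is ωB97M-V/def2-TZVP//B3LYP-D3(BJ)/ma-def2-SVP (with p functions on hydrogen) in a conductor-like polarizable continuum model of acetonitrile and the energies are given in electronic energy, unless something else is named; a barrier is counted from the separated molecules; the geometries were optimised in that medium too. On that footing, the calculation arrives at a barrier of 21.8 kcal/mol in electronic energy above the separated molecules at ωB97M-V/def2-TZVP//B3LYP-D3(BJ)/ma-def2-SVP (with p functions on hydrogen) in a conductor-like polarizable continuum model of acetonitrile.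

Now keep the structures frozen and change only the method behind the energy. With the saddle point and the minima on both sides kept as optimised at B3LYP-D3(BJ)/ma-def2-SVP (with p functions on hydrogen), the barrier in electronic energy above the separated molecules in a conductor-like polarizable continuum model of acetonitrile comes to 13.4 kcal/mol at B3LYP-D3(BJ)/ma-def2-SVP (with p functions on hydrogen), 22.5 kcal/mol at M06-2X/def2-TZVP, 19.0 kcal/mol at PBE0-D3(BJ)/def2-TZVP, 22.2 kcal/mol at ωB97X-D/def2-TZVP and 21.8 kcal/mol at ωB97M-V/def2-TZVP. Read them as five answers to one question, each quoted with its level attached.

Last comes the medium. We take the three cases one at a time. For the first of them, going from the gas phase to a conductor-like polarizable continuum model of dichloromethane at B3LYP-D3(BJ)/ma-def2-SVP (with p functions on hydrogen), both on the geometries optimised in a conductor-like polarizable continuum model of acetonitrile, in electronic energy, lowers the barrier, counted from the separated molecules, by 7.3 kcal/mol. For the second, going from the gas phase to a conductor-like polarizable continuum model of acetonitrile at B3LYP-D3(BJ)/ma-def2-SVP (with p functions on hydrogen), both on the geometries optimised in a conductor-like polarizable continuum model of acetonitrile, in electronic energy, lowers the barrier, counted from the separated molecules, by 8.3 kcal/mol. For the third, going from the gas phase to a conductor-like polarizable continuum model of water at B3LYP-D3(BJ)/ma-def2-SVP (with p functions on hydrogen), both on the geometries optimised in a conductor-like polarizable continuum model of acetonitrile, in electronic energy, lowers the barrier, counted from the separated molecules, by 8.5 kcal/mol.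

That leaves the question of where the step leads, from the saddle point on to the sulfonium salt. The step has a -9.6 kcal/mol reaction energy in electronic energy between the minima at the two ends of the path at B3LYP-D3(BJ)/ma-def2-SVP (with p functions on hydrogen) in a conductor-like polarizable continuum model of acetonitrile. The step shows a -6.0 kcal/mol reaction energy in electronic energy between the minima at the two ends of the path at ωB97M-V/def2-TZVP//B3LYP-D3(BJ)/ma-def2-SVP (with p functions on hydrogen) in a conductor-like polarizable continuum model of acetonitrile.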